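A: The bonds to make and break can be read from `CC(=O)OC[CH2:3][C:5](=[O:2])[N-:7][Cl:4]>>CC(=O)OC[CH2:3][N:7]=[C:5]=[O:2].[Cl-:4]`: C3-N7 forms, C3-C5 breaks and N7-Cl4 breaks.

B: So the methylene carbon C3 leaves C5 for N7, and chlorine departs from N7 as chloride. What else changes in the drawing?

A: C5-N7 rises to a double bond. The formal negative charge stands on N7 in the reactant and on chloride among the products, and the ester group is drawn alike on both sides.

A: The step drawn here, read from left to right, is a Hofmann rearrangement of an N-haloamide anion to an isocyanate and a halide ion.

B: Then several things are open. Does C3 reach N7 while Cl4 is still bound, or does chloride go first? And how high is the saddle point of this step: is that height one number or several?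

A: Let me fix the terms for any energy. The level is ωB97M-V/def2-TZVP//B3LYP-D3(BJ)/ma-def2-SVP (with p functions on hydrogen) in a conductor-like polarizable continuum model of water, the energies are given in electronic energy and a barrier is counted from the reactant at its lowest located minimum, unless something else is named; the geometries were optimised in that medium too.

B: On those terms, what is the height?

A: The step carries a barrier of 24.0 kcal/mol at ωB97M-V/def2-TZVP//B3LYP-D3(BJ)/ma-def2-SVP (with p functions on hydrogen) in a conductor-like polarizable continuum model of water, in electronic energy, above the reactant at its lowest located minimum.

B: Now hold the structures fixed and change only the level of theory. What does the same saddle point give then?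

A: Keeping the structures of the saddle point and of the minima on both sides as B3LYP-D3(BJ)/ma-def2-SVP (with p functions on hydrogen) gave them, the barrier in electronic energy above the reactant at its lowest located minimum in a conductor-like polarizable continuum model of water is 17.7 kcal/mol at B3LYP-D3(BJ)/ma-def2-SVP (with p functions on hydrogen), 19.3 kcal/mol at B3LYP-D3(BJ)/def2-TZVP, 24.2 kcal/mol at M06-2X/def2-TZVP, 23.5 kcal/mol at ωB97X-D/def2-TZVP and 24.0 kcal/mol at ωB97M-V/def2-TZVP.

B: Now the other end of the path. Where does the step lead, with the isocyanate and chloride formed?

A: The step has a -45.6 kcal/mol reaction energy at B3LYP-D3(BJ)/ma-def2-SVP (with p functions on hydrogen) in a conductor-like polarizable continuum model of water, in electronic energy, between the minima at the two ends of the path. It shows a -38.9 kcal/mol reaction energy at ωB97M-V/def2-TZVP//B3LYP-D3(BJ)/ma-def2-SVP (with p functions on hydrogen) in a conductor-like polarizable continuum model of water, in electronic energy, between the minima at the two ends of the path.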